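`N#C[C:6]#[N+:1][O-:7].COC(=O)[CH:4]=[C:9](C)C>>COC(=O)[C@@H:4]1[C:6](C#N)=[N:1][O:7][C:9]1(C)C`

`N#C[C:6]#[N+:1][O-:7].C[C:9](C)=[CH:4]Cl>>C[C:9]1(C)[O:7][N:1]=[C:6](C#N)[C@H:4]1Cl`

As drawn, from left to right, either reaction is a 1,3-dipolar cycloaddition of a nitrile oxide to an alkene.

The single change between the two structures is the group on C4: the methoxycarbonyl member carries a methoxycarbonyl group there, and the chloro member carries a chlorine atom. The nitrile oxide is the same molecule in each reaction, a chain of a cyano group, C6, N1 and O7, with a formal positive charge on N1 and a formal negative charge on O7; C6 and N1 share a triple bond. The alkene partner has a double bond between C4 and C9; C9 bears two methyl groups, and C4 bears one hydrogen beside the changed group. Two bonds form in each reaction: C6-C4 joins the carbon of the nitrile oxide to the alkene, and O7-C9 joins its oxygen to the other alkene carbon. C4-C9 drops to a single bond, and C6-N1 drops to a double bond. No pair of atoms bonded in the reactants comes apart. The changed group stands directly on C4, an atom that acquires a new bond. Each product is an isoxazoline, a five-membered ring of C4, C6, N1, O7 and C9, with a cyano group on C6, two methyl groups on C9 and the changed group on C4, a stereocentre as drawn.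

The level and the medium stay the same throughout: B3LYP-D3(BJ)/def2-SVP, in the gas phase; a barrier means, for both members, the height above the separated molecules; no structure is optimised anew for the other kind of energy: geometries and harmonic frequencies are those of B3LYP-D3(BJ)/def2-SVP; at 1.0 kcal/mol or less a gap counts as too close to call; 298.15 K and 1 atm, ideal gas, are the conditions of the free energies; at the saddle point the two molecules move as one: of two molecules' translation and rotation only one molecule's is left, and the free energy counts that loss where the electronic energy does not.

In electronic energy, the methoxycarbonyl member has a barrier of 8.2 kcal/mol and the chloro member one of 10.6 kcal/mol; the methoxycarbonyl member's is the lower by 2.4 kcal/mol.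

In free energy one finds a barrier of 19.3 kcal/mol for the methoxycarbonyl member and of 21.6 kcal/mol for the chloro member; the gap is 2.3 kcal/mol, and the lower barrier is the methoxycarbonyl member's.

Between electronic energy and free energy the two barriers move by +11.1 kcal/mol (the methoxycarbonyl member) and +11.0 kcal/mol (the chloro member); taken as the chloro member's barrier less the methoxycarbonyl member's, the gap is +2.4 kcal/mol in electronic energy and +2.3 kcal/mol in free energy, a move of 0.1 kcal/mol.

With 781 pairs of 884 reactions of this class counted, 13.0 kcal/mol is the median size of a barrier's move and 0.4 kcal/mol that of a gap's; eight of ten gaps move by 0.8 kcal/mol or less; the order that is called in electronic energy, in 445 pairs, stands in free energy in 367, is turned round in none and is too close to call in 78; the count takes in this pair too.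

Where a further pair of the class comes in, carry the gap over from electronic energy to free energy unchanged and allow 0.8 kcal/mol, which covers eight cases of ten; a single barrier is another matter: its median move, 13.0 kcal/mol, is at least twice the gap's, 0.4 kcal/mol; none of these numbers says how accurate the harmonic treatment is.

Worked on this pair: a move of 0.1 kcal/mol, within the allowance of 0.8 kcal/mol; the order of the two holds, with the methoxycarbonyl member the lower in electronic energy as in free energy.

How often such an estimate holds was counted on some computed cases of the class; for further cases it may hold less often.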